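A forecaster sat down with this reaction knowing the drawn structures, the bonds that change, the level and the medium, and nothing else: no energy, no length and no bond order from the calculation. The reaction as drawn is `C[C:6]1=[CH:3]C[CH:9]=[CH:7]1.C[C:4]#[C:2]C#N>>C[C:6]1=[CH:7][C@H:9]2C[C@@H:3]1[C:4](C)=[C:2]2C#N`. As drawn, from left to right, this step is a Diels-Alder reaction with an alkyne as the dienophile. Partner A is `C[C:6]1=[CH:3]C[CH:9]=[CH:7]1`, which bears C3, C6, C7 and C9, and partner B is `C[C:4]#[C:2]C#N`, which bears C2 and C4.

Partner A is a five-membered carbon ring. C6 carries a methyl group and is double-bonded to C3, C7 is double-bonded to C9, and a methylene carbon links C3 and C9. Partner B is a short chain: C4 carries a methyl group, C2 carries a cyano group, and C4 and C2 share a triple bond. Two bonds form, C3-C4 and C9-C2. In the drawing, C3-C6 and C7-C9 drop to single bonds, C6-C7 rises to a double bond, and C4-C2 goes from triple to double.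

The forecaster reasoned that the cyano group on C2 should lower the acceptor orbital of the alkyne and place its largest coefficient on C4. The forecaster reasoned that the methyl group on C6 should enlarge the donor coefficient at C3. The bond C3-C4 was therefore expected to be more advanced than C9-C2 at the transition state. The forecaster thought that the methyl group on C4 would push back against this. The forecaster concluded that the two forming lengths should differ moderately, with C3-C4 the shorter of the pair.

For the barrier, a ring held ready for reaction with an electron-poor alkyne should be a favourable case. The forecaster argued that the methyl group on the alkyne would wear away part of the help from the cyano group, and that alkynes should be a little less reactive than the matching alkenes. The forecaster judged the enthalpy barrier from these opposing points. The forecaster pictured the forming bonds as still long and the alkyne as only partly bent. The transition state should then sit at a central position along the path.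

Start at the saddle point, where the new bonds are being made. The optimised structure has C3-C4 measuring 2.11 Å at the transition state, and the forecast of 2.20 Å for C3-C4 proved 0.09 Å too long, which counts as a hit. The other new bond has C9-C2 measuring 2.42 Å. The forecast of 2.32 Å for C9-C2 proved 0.10 Å too short, which counts as a hit. At the product end the two new bonds show C3-C4 measuring 1.54 Å at the product end of the path and C9-C2 measuring 1.55 Å.

For the electrons in those bonds, bond orders are Wiberg bond orders in the IAO basis and charges are IAO charges, at B3LYP-D3(BJ)/def2-SVP. The two new bonds come in with a bond order of 0.39 for C3-C4 at the transition state and a bond order of 0.24 for C9-C2. Inside the ring of partner A the same structure carries a bond order of 1.34 for C6-C7, a bond order of 1.40 for C3-C6 and a bond order of 1.53 for C7-C9. The two alkyne carbons share a bond order of 2.26 for C4-C2. C3-C4 stands at 40% of its change in bond order, and C9-C2 stands at 25% of its change in bond order. On average the two forming bonds stand at 32% of their change in bond order. At the transition state, C9-C2 is less advanced than C3-C4. The pair shows a synchronicity of 0.76 at the transition state. As to where the saddle point lies on the path, the blind forecast that the transition state would be central does not hold: the saddle point is early. Along the path the bonds change in one stage.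

Turning to the orbitals of the two molecules, the calculation has the HOMO of partner A at -5.9 eV at B3LYP-D3(BJ)/def2-SVP and the LUMO of partner B at -1.2 eV at B3LYP-D3(BJ)/def2-SVP. The gap from the HOMO of partner B to the LUMO of partner A at B3LYP-D3(BJ)/def2-SVP, 7.6 eV, is larger than the gap from the HOMO of partner A to the LUMO of partner B at B3LYP-D3(BJ)/def2-SVP, 4.6 eV. Across the two molecules, partner A has given up 0.18 e of charge at the transition state, and partner B has taken up 0.18 e of charge at the transition state.

Last comes the energy of the step. Here the level is PBE0-D3(BJ)/def2-TZVP//B3LYP-D3(BJ)/def2-SVP in the gas phase, energies are told in enthalpy and a barrier is measured from the separated molecules, save where something else is named. Over the whole step the calculation has a reaction energy of -38.5 kcal/mol in enthalpy between the separate, relaxed molecules of the two sides at PBE0-D3(BJ)/def2-TZVP//B3LYP-D3(BJ)/def2-SVP in the gas phase. The climb to the saddle point can be taken apart into distortion and interaction. The 14.9 kcal/mol of electronic energy to distort partner A, the 15.0 kcal/mol of electronic energy to distort partner B and the electronic interaction energy of -16.6 kcal/mol between them add up to the barrier of 13.3 kcal/mol in electronic energy above the separated molecules at B3LYP-D3(BJ)/def2-SVP in the gas phase. With the saddle point and the minima on both sides kept as optimised at B3LYP-D3(BJ)/def2-SVP, the barrier in enthalpy above the separated molecules in the gas phase comes to 14.2 kcal/mol at B3LYP-D3(BJ)/def2-SVP, 12.9 kcal/mol at B3LYP-D3(BJ)/6-31G(d), 19.7 kcal/mol at M06-2X/def2-TZVP, 20.8 kcal/mol at ωB97X-D/def2-TZVP and 13.9 kcal/mol at PBE0-D3(BJ)/def2-TZVP. The blind forecast of 17.0 kcal/mol for the barrier in enthalpy above the separated molecules at PBE0-D3(BJ)/def2-TZVP//B3LYP-D3(BJ)/def2-SVP in the gas phase proved 3.1 kcal/mol too high.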